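A: How high is the barrier of this step?

B: Take the drawing first, the thiophene-fused ketone beside the ruthenium hydride: `CCSc1sc(C(=O)OC)c2c1[C:1](=[O:5])CCC2.[RuH:3]<-1<-2<-3<-4<-5<-6([N](CC[NH2:6]1)S(=O)(c1ccc(cc1)C)=O)<-[cH]1[c]6([cH]5[cH]2[c]3(C(C)C)[cH]41)C>>CCSc1sc(C(=O)OC)c2c1[C@H:1]([OH:5])CCC2.[Ru:3]1<-2<-3<-4<-5<-6(<-[cH]7[c]6([cH]2[cH]5[c]4([cH]73)C(C)C)C)[NH:6]CC[N]1S(c1ccc(C)cc1)(=O)=O`

A: What are we looking at on the organic side?

B: The ketone carbon C1 and its oxygen O5 belong to a six-membered ring fused to a thiophene. That thiophene carries an ethylthio group and a methyl ester.

A: And what do the numbers come from?

B: Both energies and geometries were computed with a neural network potential, OrbMol v2.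

A: What do the marks around Ru3 tell us?

B: An arrow in the drawing shows a ligand atom that lends electrons to the metal, and arrows from neighbouring carbons stand together for one side-on hold. The ligands on Ru3 at the start include cymene and a tosylated ethylenediamine.

A: Which atoms take part?

B: H3 sits on Ru3, H6 sits on N6, and N6 belongs to the chelate on the metal. By the drawing, C1-H3 and O5-H6 form, and Ru3-H3 and N6-H6 break.

A: What kind of event is that?

B: What happens here is a transfer of two hydrogens, one from ruthenium and one from nitrogen, to a carbonyl group.

A: The drawing leaves some matters open. Do the partners stay apart?

B: The two drawn molecules lie together as a single complex at the start and at the end.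

A: How do they lie against each other?

B: In the arrangement computed, the aromatic ring on C1 faces the ring ligand of Ru3.

A: Do the hydrogens travel in a single stage?

B: A stop on the way, at an ion pair in which only the hydride has moved, is not ruled out by this method, and it would mean a second saddle point.

A: What do the first minimum and the second minimum look like?

B: No bond lengths are given for the start and the end, as too few were checked.

A: And the geometry between them?

B: The hydride still bridges metal and carbon at the transition state, nearer to carbon, while the proton is on the move. Ru3-H3 is 2.00 Å at the saddle, and at the transition state C1-H3 stands at 1.23 Å. At the transition state N6-H6 comes to 1.14 Å, and O5-H6 stands at 1.38 Å in the transition structure. O5-C1 is 1.33 Å at the saddle, and at the saddle point Ru3-N6 comes to 2.09 Å. At the saddle point the angle Ru3-H3-C1 comes to 149°, and the angle N6-H6-O5 is 168° in the transition structure.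

A: Now the energies. How were they obtained?

B: OrbMol v2 approximates ωB97M-V/def2-TZVPD; a small network taught at this level on similar steps corrected the electronic energies.

A: On which scale do we read them?

B: Gas-phase electronic energy is meant, counted from the first minimum. This step takes a climb of 21.6 kcal/mol to the saddle point. The barrier starts from one arrangement and conformer of the partners, and a lower one may exist.

A: Where does the end lie?

B: Counted from the start, the final form is 10.4 kcal/mol higher, and the end then faces a barrier of 11.2 kcal/mol for the way back.

A: What do these energies leave out?

B: Zero-point energy is missing from the electronic energies, while a hydrogen moves in this step.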